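The question is which bonds change in `[CH3:7][OH:1].C[C@H](c1ccc(Br)cc1)[CH:6]=[O:4]>>[CH2:7]=[O:1].C[C@H](c1ccc(Br)cc1)[CH2:6][OH:4]` and what barrier the calculation gives for this step. As drawn, from left to right, this step is an uncatalysed transfer of two hydrogens from an alcohol to a carbonyl group. H7-C6 and H1-O4 have to be made, and H7-C7 and O1-H1 have to be broken. The alcohol is methanol, `[CH3:7][OH:1]`: C7 carries three hydrogens, H7 among them, and O1 carries H1. The carbonyl partner is the aldehyde `C[C@@H]([CH:6]=[O:4])c1ccc(Br)cc1`, in which C6 carries one hydrogen and a double bond to O4. C6 is joined to a stereocentre bearing a methyl group, a hydrogen and a para-bromophenyl ring. H7 passes from C7 to C6, and H1 passes from O1 to O4. C7-O1 rises to a double bond, and C6-O4 drops to a single bond. The products are formaldehyde, `[CH2:7]=[O:1]`, and the alcohol `C[C@@H]([CH2:6][OH:4])c1ccc(Br)cc1`, in which C6 carries two hydrogens and O4 carries the former H1. All barriers rest on electronic energies from B3LYP-D3(BJ)/def2-SVP; a barrier is counted from the separated molecules; the geometries are those optimised in the gas phase, and a solvent model enters by single-point energies on them. For this step the calculation gives a barrier of 21.1 kcal/mol in the gas phase and of 22.4 kcal/mol in a conductor-like polarizable continuum model of toluene, a shift of +1.3 kcal/mol with the change of medium. Across the 249 steps counted in this class, eight of ten shifts lie from +1.0 kcal/mol to +1.7 kcal/mol, around a median of +1.4 kcal/mol; this step belongs to those counted and lies within that span. Should a further step of the class come up, the barrier in the gas phase plus 1.4 kcal/mol serves as the estimate of the one in the conductor-like model of toluene; the margin that goes with the estimate is 0.4 kcal/mol, the farthest that the span runs from its median; that margin is on the change of medium alone. On the present step 21.1 kcal/mol plus 1.4 kcal/mol comes out at 22.5 kcal/mol; the calculation in the conductor-like model of toluene gives 22.4 kcal/mol, so that 0.1 kcal/mol lies between the two, inside the margin; the barrier in the gas phase, left as it is, lies 1.3 kcal/mol from the value computed in the conductor-like model of toluene. With the geometries unchanged, a better level, ωB97M-V/def2-TZVP, gives this step a gas-phase barrier of 30.5 kcal/mol.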